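`CO[C@H:1]1[C:6](=O)[CH:7]=[C:2]1c1ccc(C)cc1`

Each reactant as drawn is a four-membered ring. C1 carries a methoxy group and a hydrogen, C6 is the carbonyl carbon, C7 carries a hydrogen, and C2 carries the group that differs. That group is 4-methylphenyl in `CO[C@H]1C(=O)C=C1c1ccc(C)cc1` and trimethylsiloxy in `CO[C@@H]1C(=O)C=C1O[Si](C)(C)C`.

Which bonds change? The 4-methylphenyl member shows the whole step: `CO[C@H:1]1[C:6](=O)[CH:7]=[C:2]1c1ccc(C)cc1>>CO/[CH:1]=[C:2](/c1ccc(C)cc1)[CH:7]=[C:6]=O`. C6-C1 breaks and the ring opens. C2-C1 rises to a double bond, C7-C2 drops to a single bond, and C6-C7 rises to a double bond. C2 itself neither gains nor loses a bond. Its neighbour C1 loses one, and this places the varied group right next to the bond that breaks.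

What does exchanging the group on C2 do to the barrier? Unless something else is named, an energy here is an electronic energy at ωB97M-V/def2-TZVP on geometries from B3LYP-D3(BJ)/def2-SVP in the gas phase, and a barrier is counted from the reactant at its lowest located minimum. On that footing, going from the trimethylsiloxy member to the 4-methylphenyl member lowers the barrier in electronic energy above the reactant at its lowest located minimum at ωB97M-V/def2-TZVP//B3LYP-D3(BJ)/def2-SVP in the gas phase by 1.2 kcal/mol, from 38.7 kcal/mol to 37.5 kcal/mol.

How long is the breaking bond at each transition state? C6-C1 is the one bond to ask about, as the only one that breaks and the one whose end C1 is bonded to C2. In the calculation, C6-C1 at the transition state of the trimethylsiloxy member, 2.15 Å, and that bond at the transition state of the 4-methylphenyl member, 2.12 Å, are about the same.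

Where along the path does each saddle point stand? By bond order is meant the Wiberg bond order in the IAO basis, at B3LYP-D3(BJ)/def2-SVP. For the two ring openings, the transition state is central in both members.

Where does the step end? Each ring has become an open chain with a ketene at one end and the methoxy group at the other, `CO/C=C(\C=C=O)c1ccc(C)cc1` from the one member and `CO/C=C(\C=C=O)O[Si](C)(C)C` from the other. Between these products and their rings, the reaction energy in electronic energy between the separate, relaxed molecules of the two sides at ωB97M-V/def2-TZVP//B3LYP-D3(BJ)/def2-SVP in the gas phase for the 4-methylphenyl member, -0.2 kcal/mol, is lower than that for the trimethylsiloxy member, 5.5 kcal/mol.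

The pair of barriers can be read once more from the geometry calculation itself: the barrier in electronic energy above the reactant at its lowest located minimum at B3LYP-D3(BJ)/def2-SVP in the gas phase for the trimethylsiloxy member, 35.2 kcal/mol, is higher than that for the 4-methylphenyl member, 33.4 kcal/mol.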